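Notes on the swap. Four bonds change in `C[O:7][N:2]=O.N[OH:8]>>C[OH:7].N[O:8][N:2]=O`: N2-O8 forms, O7-H8 forms, O7-N2 breaks, O8-H8 breaks. Take the structures one at a time. In `C[O:7][N:2]=O`, O7 holds the methyl carbon on one side and N2 on the other, and N2 carries a second oxygen through a double bond. In `N[OH:8]`, O8 stands between the amino nitrogen and H8. On the other side of the arrow, `C[OH:7]` has O7 between the methyl carbon and H8, and `N[O:8][N:2]=O` has O8 between the amino nitrogen and N2, with N2 still carrying its terminal oxygen. So H8 and N2 trade places between O7 and O8: each oxygen gives up one partner and takes the other. Counting bonds, two form and two break, and no formal charge appears in any of the four drawn structures. The methyl carbon, the amino nitrogen and the terminal oxygen stay out of the list of changing bonds. All four changing bonds run among N2, O7, O8 and H8, and in the calculation these atoms form a ring of four atoms at the transition state.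

Three things are open. Where on the path does the transition state lie? How high is it? And do the four bonds change together or one after the other?

Conventions for these notes: the level is B3LYP-D3(BJ)/def2-SVP in the gas phase and the energies are given in electronic energy, unless something else is named; a barrier is counted from the complex of the two partners, and the bond orders are of Wiberg's kind, in the IAO basis. Every stop on the path below lists the four bonds in the same sequence: N2-O8, O7-H8, O7-N2, O8-H8.

Start near the reactant end of the path. What to look at there: the distances N2-O8 and O7-H8, next to the lengths of O7-N2 and O8-H8. 1% into the stretch of the path in which the bonds change, the electronic energy at B3LYP-D3(BJ)/def2-SVP in the gas phase stands at 5.7 kcal/mol above the complex of the two partners; N2-O8 is 2.46 Å long (bond order 0.06), O7-H8 is 2.10 Å long (0.03), O7-N2 is 1.47 Å long (0.95), O8-H8 is 0.96 Å long (0.83).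

Now the location of the saddle point. The transition state comes at 32% of the stretch of the path in which the bonds change, and judged by how far the bond changes have come, the transition state is central. Look at the ring of four atoms at that place, with H8 between its two oxygens and N2 between the same two. 32% into the stretch of the path in which the bonds change, the electronic energy at B3LYP-D3(BJ)/def2-SVP in the gas phase stands at 16.9 kcal/mol above the complex of the two partners; N2-O8 is 2.10 Å long (bond order 0.33), O7-H8 is 1.27 Å long (0.38), O7-N2 is 1.93 Å long (0.45), O8-H8 is 1.14 Å long (0.49).

Next, the height of that saddle point. The climb comes out as a barrier in electronic energy above the complex of the two partners at B3LYP-D3(BJ)/def2-SVP in the gas phase that comes to 16.9 kcal/mol. Right next to it goes a barrier in electronic energy above the complex of the two partners at ωB97M-V/def2-TZVP//B3LYP-D3(BJ)/def2-SVP in the gas phase that comes to 29.7 kcal/mol.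

Now the sequence of the bonds. The path runs in one stage. Take the pair around H8. Along the path O7-H8 and O8-H8 change together. At the transition state, O7-H8 and O8-H8 are about equally far along. O7-H8 reaches half of its change at 33% of the stretch of the path in which the bonds change, and O8-H8 reaches half of its change at 33% of that stretch.

Then the pair around N2. O7-N2 is further along than N2-O8 at the transition state. O7-N2 reaches half of its change at 29% of the stretch of the path in which the bonds change, and N2-O8 reaches half of its change at 54% of that stretch.

One more stop on the path: look at what remains of O7-N2 and O8-H8, the two bonds that break, and at the bond orders of the two that form. 74% into the stretch of the path in which the bonds change, the electronic energy at B3LYP-D3(BJ)/def2-SVP in the gas phase stands at 0.2 kcal/mol above the complex of the two partners; N2-O8 is 1.61 Å long (bond order 0.79), O7-H8 is 0.98 Å long (0.82), O7-N2 is 2.53 Å long (0.05), O8-H8 is 1.93 Å long (0.05). At 74% of that stretch the path is not yet at its end: the energy there lies 4.5 kcal/mol above the minimum at the product end of the path. The calculation gives a -4.3 kcal/mol reaction energy in electronic energy between the minima at the two ends of the path at B3LYP-D3(BJ)/def2-SVP in the gas phase.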